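`CS[C:5]1=[CH:2][C@@H:9]2[O:3][C:6](=O)[C@@:1]1(Cl)[CH:8]=[CH:7]2>>O=[C:6]=[O:3].CS[c:5]1[c:1](Cl)[cH:8][cH:7][cH:9][cH:2]1`

`CS[C:5]1=[CH:2][C@@H:9]2[O:3][C:6](=O)[C@@:1]1(C(F)(F)F)[CH:8]=[CH:7]2>>O=[C:6]=[O:3].CS[c:5]1[c:1](C(F)(F)F)[cH:8][cH:7][cH:9][cH:2]1`

Taken from left to right as drawn, each of the two reactions is a retro-Diels-Alder loss of carbon dioxide from the bicyclic adduct of a 2-pyrone and an alkyne.

The chloro member and the trifluoromethyl member have the same labelled skeleton and the same bond changes. On the left-hand side of each stands one molecule: a six-membered carbon ring of C1, C5, C2, C9, C7 and C8 with double bonds C5-C2 and C8-C7, a methylthio group on C5, and a bridge from C1 to C9 through C6, which bears a carbonyl oxygen, and O3. On the right-hand side stand two molecules: carbon dioxide, built from C6, O3 and the carbonyl oxygen, and a benzene ring of the same six carbons. Two bonds are gone on the right: C1-C6 and C9-O3. The right-hand side joins no pair of atoms that was unjoined on the left. O3-C6, single on the left, rises to a double bond in carbon dioxide. C1-C8, C1-C5, C7-C9 and C9-C2, single on the left, gain double-bond character as bonds of the benzene ring, and C5-C2 and C8-C7, double on the left, are bonds of that ring on the right. The one group that is changed stands on C1: chlorine in the chloro member, the trifluoromethyl group, bound through its carbon, in the trifluoromethyl member. On the left C1 is an atom whose bond to C6 breaks, and C9, the atom that loses its bond to O3, lies opposite it across the six-membered ring. On the right the group stands on the same carbon, a ring atom next to C5 and C8.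

For both members the reaction energy is taken between the separate, relaxed molecules of the two sides, right-hand side less left-hand side; neither the kind of energy nor the medium changes: each number is an electronic reaction energy in the gas phase; lower means more negative or less positive, and a lower member is named only where the two differ by more than 1.0 kcal/mol; the structures of reactants and products were optimised once, at B3LYP-D3(BJ)/def2-SVP, and both levels use them.

At B3LYP-D3(BJ)/def2-SVP the chloro member shows a reaction energy of -49.8 kcal/mol, the trifluoromethyl member one of -47.6 kcal/mol, so that the chloro member lies 2.2 kcal/mol lower.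

The chloro member's reaction energy at B3LYP-D3(BJ)/def2-TZVP amounts to -55.4 kcal/mol, the trifluoromethyl member's to -54.1 kcal/mol, so that the chloro member lies 1.3 kcal/mol lower.

Run the trifluoromethyl member's reaction forwards and the chloro member's backwards, on paper: the energy of that exchange is the trifluoromethyl member's reaction energy less the chloro member's.

On going from B3LYP-D3(BJ)/def2-SVP to B3LYP-D3(BJ)/def2-TZVP the reaction energy of the chloro member shifts by -5.6 kcal/mol, the one of the trifluoromethyl member by -6.5 kcal/mol; with its sign, the difference is +2.2 kcal/mol before and +1.3 kcal/mol after the change, 0.9 kcal/mol apart.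

From 247 reactions of this class 329 pairs were formed and counted: a reaction energy shifts by 5.4 kcal/mol in the median, a difference by 0.3 kcal/mol (sizes only); eight in ten differences change by 0.5 kcal/mol at most; 250 pairs can be ranked at B3LYP-D3(BJ)/def2-SVP, and at B3LYP-D3(BJ)/def2-TZVP the ranking is unchanged in 231, reversed in none and lost, as too close, in 19; the pairs counted for the class include this pair.

On a further pair from this class, take the difference as it stands at B3LYP-D3(BJ)/def2-SVP and use that value at B3LYP-D3(BJ)/def2-TZVP: eight pairs out of ten stay within 0.5 kcal/mol; of the 250 ranked pairs the ranking survives in 231; a difference changes by 0.3 kcal/mol in the median, a reaction energy on its own shifts by 5.4 kcal/mol: at least twice as much; agreement between the two settings is counted; the accuracy of either level is a separate matter.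

The rule, applied to this pair, misses by 0.9 kcal/mol, outside the 0.5 kcal/mol allowed; the ranking is the same both times: the chloro member lies lower at B3LYP-D3(BJ)/def2-SVP and at B3LYP-D3(BJ)/def2-TZVP.

How often such an estimate holds was counted on some computed cases of the class; for further cases it may hold less often.

With the geometries unchanged, a better level, ωB97M-V/def2-TZVP, gives reaction energies of -45.9 kcal/mol for the chloro member and -44.0 kcal/mol for the trifluoromethyl member.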